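The furan `C=C/C=C/[c:6]1[cH:4][cH:7][cH:2]o1` carries a butadienyl chain on C6, next to the ring oxygen, while C2 on the other side of that oxygen bears only hydrogen. In the enal `[CH2:5]=[CH:1]C=O` the aldehyde group sits on C1, and C5 is a methylene end.

Which bonds must change? C6-C1 forms and C2-C5 forms, so the ring oxygen becomes a bridge in `C=C/C=C/[C@]12C=C[C@H](C[C@@H]1C=O)O2`. At the transition state the reacting atoms make a ring of six atoms, endo, with the enal s-cis.

How high should the climb be? The forecaster reasoned that the aldehyde group makes the enal a good acceptor. It reasoned that the ring oxygen and the chain on C6 make the furan a donor, which should ease the step. The forecaster expected a cost from the closeness of aldehyde and chain and from the furan's lost ring stabilisation.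

For the reaction energy, the forecaster expected only a moderate release. It reasoned that the chain would give up its conjugation with the ring once C6 is saturated.

Now the convention: the level is ωB97M-V/def2-TZVP//B3LYP-D3(BJ)/def2-SVP in the gas phase and the energies are given in electronic energy, unless something else is named; a barrier is counted from the separated molecules. The saddle point stands for a 17.0 kcal/mol barrier in electronic energy above the separated molecules at ωB97M-V/def2-TZVP//B3LYP-D3(BJ)/def2-SVP in the gas phase. The blind forecast of 20.0 kcal/mol for the barrier in electronic energy above the separated molecules at ωB97M-V/def2-TZVP//B3LYP-D3(BJ)/def2-SVP in the gas phase lies 3.0 kcal/mol over the calculated value. On the two sides of the step, the blind forecast of -9.0 kcal/mol for the reaction energy in electronic energy between the separate, relaxed molecules of the two sides at ωB97M-V/def2-TZVP//B3LYP-D3(BJ)/def2-SVP in the gas phase lies 0.7 kcal/mol under the calculated value and counts as a hit.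

What does the kind of energy do to this figure? For the vibrational ground level, going from electronic energy to electronic energy with zero-point energy at B3LYP-D3(BJ)/def2-SVP in the gas phase raises the barrier, counted from the separated molecules, by 1.6 kcal/mol. Next, going from electronic energy to enthalpy at B3LYP-D3(BJ)/def2-SVP in the gas phase moves the barrier, counted from the separated molecules, by 0.8 kcal/mol, which counts as about the same. The free energy comes out as a 31.5 kcal/mol barrier in free energy (harmonic, 1 atm) above the separated molecules at ωB97M-V/def2-TZVP//B3LYP-D3(BJ)/def2-SVP in the gas phase. With the low modes treated otherwise, the calculation has a 32.0 kcal/mol barrier in free energy (low modes after Grimme, 1 atm) above the separated molecules at ωB97M-V/def2-TZVP//B3LYP-D3(BJ)/def2-SVP in the gas phase.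

The standard state of a free energy for dissolved species is a fixed reference concentration of one mole per litre for every species, in place of a reference pressure. In that state the same saddle point means a 29.6 kcal/mol barrier in free energy (harmonic, 1 M) above the separated molecules at ωB97M-V/def2-TZVP//B3LYP-D3(BJ)/def2-SVP in the gas phase.

From where is the count taken? The two partners can meet in a complex, and from there the optimised structures yield a 20.1 kcal/mol barrier in electronic energy above the complex of the two partners at ωB97M-V/def2-TZVP//B3LYP-D3(BJ)/def2-SVP in the gas phase. At the level of the geometry, counted from the complex of the two partners the barrier in electronic energy at B3LYP-D3(BJ)/def2-SVP in the gas phase is 4.9 kcal/mol higher than counted from the separated molecules. One caution: in a basis of this size each partner borrows the other's basis functions once the two are close, which lowers the complex and the transition state by a few kcal/mol against the separated molecules (basis-set superposition).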